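`[H]/N=C(/[CH:7]=[O:8])[CH2:4][C:9](=O)[N:5]=C`

The bonds change within a ring of six reacting atoms at the saddle point: C4, H4, O8, C7, N5 and C9. To see where these atoms come from, start with the open chain `[H]/N=C(/[CH:7]=[O:8])[CH2:4][C:9](=O)[N:5]=C`. C4 is the methylene carbon between the imine carbon and the amide-type carbonyl carbon C9. C9 carries N5, which in turn holds a terminal methylene group. At the other side of the imine carbon stands the aldehyde, C7 with its oxygen O8.

Two things happen in the same step. N5 attacks the aldehyde carbon, and C7-N5 forms. H4 leaves its carbon for the aldehyde oxygen: C4-H4 breaks and O8-H4 forms. C7-O8 drops to a single bond, as does the bond from C9 to its oxygen, and C4-C9 rises to a double bond. What comes out is `[H]/N=C1/[C@H:7]([OH:8])[N+:5](=C)[C:9]([O-])=[CH:4]1`, a five-membered ring with a hydroxyl group on C7, a positive formal charge on N5 and a negative one on the oxygen attached to C9.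

The structures of the saddle point and of the minima on either side were optimised at B3LYP-D3(BJ)/def2-SVP; the other levels are single points on those structures. How high is the climb for a step that shifts a hydrogen and closes a ring at once? And how does that number differ between levels?

A word on conventions: unless something else is named, an energy here is an electronic energy at B3LYP-D3(BJ)/def2-SVP in the gas phase, and a barrier is counted from the minimum at the reactant end of the path. For this ring closure, keeping the structures of the saddle point and of the minima on both sides as B3LYP-D3(BJ)/def2-SVP gave them, the barrier in electronic energy above the minimum at the reactant end of the path in the gas phase is 41.9 kcal/mol at B3LYP-D3(BJ)/def2-SVP, 45.7 kcal/mol at M06-2X/def2-TZVP and 45.3 kcal/mol at ωB97M-V/def2-TZVP.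

What does the step give back or cost overall? The geometry's own level yields a reaction energy in electronic energy between the minima at the two ends of the path at B3LYP-D3(BJ)/def2-SVP in the gas phase that comes to -1.4 kcal/mol. Next stands a reaction energy in electronic energy between the minima at the two ends of the path at M06-2X/def2-TZVP//B3LYP-D3(BJ)/def2-SVP in the gas phase that comes to -2.9 kcal/mol. The third level returns a reaction energy in electronic energy between the minima at the two ends of the path at ωB97M-V/def2-TZVP//B3LYP-D3(BJ)/def2-SVP in the gas phase that comes to 0.6 kcal/mol.

Now the differences in the barrier. Going from B3LYP-D3(BJ)/def2-SVP to M06-2X/def2-TZVP//B3LYP-D3(BJ)/def2-SVP, in electronic energy in the gas phase, raises the barrier, counted from the minimum at the reactant end of the path, by 3.8 kcal/mol. Going from B3LYP-D3(BJ)/def2-SVP to ωB97M-V/def2-TZVP//B3LYP-D3(BJ)/def2-SVP, in electronic energy in the gas phase, raises the barrier, counted from the minimum at the reactant end of the path, by 3.5 kcal/mol.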